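Look at what sits on and next to the reacting atoms in `[H]/N=[CH:7]/[N:5](C)/[C:2](N)=[N:9]/[H]>>[H]/N=[CH:7]/[NH:9]/[C:2](N)=[N:5]/C`: N5 carries a methyl group, C2 an amino group, N9 one hydrogen, and C7 one hydrogen and a doubly bonded nitrogen at the end of the chain. A class here gathers steps in which the same bonds change; in this step a carbon-nitrogen bond forms, a carbon-nitrogen bond breaks, a carbon-nitrogen single bond becomes a double bond and a carbon-nitrogen double bond becomes a single bond; its fellow members are steps that start from one molecule, from two public data sets, recomputed here. For the class it counts which bonds change and which of them share an atom, nothing else in the molecule; no member has more than 9 non-hydrogen atoms. What kind of molecule is the reactant? It is an open chain, and N5 is the link in it: bonded to C7 on one side and to C2 on the other, it has three carbon neighbours, counting the methyl carbon. C2 has three nitrogen neighbours, namely N5, the amino nitrogen and N9, and its double bond goes to N9. Which atom changes partner? C7 does: C7-N9 forms and N5-C7 breaks in the same step. At the saddle point C7, N5, C2 and N9 make up a ring of four atoms. What happens at C2? N5-C2 rises to a double bond, and C2-N9 drops to a single bond. What is new in the product `[H]/N=[CH:7]/[NH:9]/[C:2](N)=[N:5]/C`? N9 now bears C7, C2 and its hydrogen, and N5 bears only the methyl group and C2. The geometries come from B3LYP-D3(BJ)/def2-SVP; the barriers, electronic energies in the gas phase, count from the minimum at the reactant end of the path. From M06-2X/def2-TZVP to ωB97M-V/def2-TZVP this step's barrier goes from 53.0 kcal/mol to 51.4 kcal/mol: by -1.6 kcal/mol. The class's own record, 83 steps computed alike: a median move of -1.7 kcal/mol, eight of ten from -2.7 kcal/mol to -1.2 kcal/mol: this step lies inside that span. Take the barrier at M06-2X/def2-TZVP of a next step computed alike and add the median of its class; the barrier at ωB97M-V/def2-TZVP should lie within 1.0 kcal/mol of that: it held in eight of ten or more of these steps. With nothing added this step's barriers at M06-2X/def2-TZVP and at ωB97M-V/def2-TZVP lie 1.6 kcal/mol apart; with the median added the sum reads 51.3 kcal/mol and misses by 0.1 kcal/mol: within the allowance. This step is one of the 83 steps counted.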